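`CO[C:1]([CH:7]=[CH2:3])=[CH2:2].C[N:4]=[O:5]>>CO[C:1]1=[CH:7][CH2:3][N:4](C)[O:5][CH2:2]1`

`C[C:1]([CH:7]=[CH2:3])=[CH2:2].C[N:4]=[O:5]>>C[C:1]1=[CH:7][CH2:3][N:4](C)[O:5][CH2:2]1`

One class holds both reactions shown: taken from left to right as drawn, either one is a hetero-Diels-Alder reaction of a diene with a heterodienophile.

The one change between the two structures is the group on C1, a methoxy group in the methoxy member and a methyl group in the methyl member. In both members the left-hand side holds two molecules: a diene whose double bonds are C1-C2 and C3-C7, joined through C7-C1, and a heterodienophile with the double bond N4-O5 and a methyl group on N4. The right-hand side holds one molecule, a six-membered ring of C1, C7, C3, N4, O5 and C2. Two bonds are new there, C3-N4 and C2-O5. C1-C2, C3-C7 and N4-O5 each drop to a single bond, and C7-C1 rises to a double bond. On both sides the changed group sits on C1, an atom whose own bonds to C2 and C7 change, and C1 is next to C2, one end of the new C2-O5 bond.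

Reactants and products keep their gas-phase structures, and the solvent model is applied to these in a single-point calculation; which member has the lower, that is the more negative, reaction energy is said only for differences above 1.0 kcal/mol; one definition serves both members: right-hand side less left-hand side, taken between the separate, relaxed molecules of the two sides; only the medium changes; the reaction energies stay electronic and at B3LYP-D3(BJ)/def2-SVP. In the gas phase the methoxy member shows a reaction energy of -36.2 kcal/mol, the methyl member one of -37.2 kcal/mol; neither is named as the lower, since 1.0 kcal/mol is too close to call. In a conductor-like polarizable continuum model of acetonitrile, -34.5 kcal/mol is computed as the reaction energy of the methoxy member, -35.8 kcal/mol as that of the methyl member: the methyl member is lower in reaction energy by 1.3 kcal/mol. Run the methyl member's reaction forwards and the methoxy member's backwards, on paper: the energy of that exchange is the methyl member's reaction energy less the methoxy member's. Between the gas phase and the conductor-like model of acetonitrile the shifts in reaction energy are +1.7 kcal/mol for the methoxy member, +1.4 kcal/mol for the methyl member; the difference between the two changes by 0.3 kcal/mol, from -1.0 kcal/mol to -1.3 kcal/mol. In this class, where 479 pairs of 470 reactions are counted, the median sizes are 2.1 kcal/mol for the shift of a reaction energy and 0.6 kcal/mol for the change of a difference; in eight pairs out of ten the change stays at 1.3 kcal/mol or less; a lower member is named in the gas phase in 337 pairs; in the conductor-like model of acetonitrile that member stays lower in 318, gives way in 1, and the call is too close in 18; this pair was itself counted. For a pair of the class that was not counted, the difference in the conductor-like model of acetonitrile can be put equal to the one in the gas phase, a rule that is off by 1.3 kcal/mol or less eight times out of ten; in 318 of the 337 ranked pairs the lower member stays the same; for a single reaction energy the median shift is 2.1 kcal/mol, two times the difference's 0.6 kcal/mol or more; agreement between the two settings is counted; the accuracy of the continuum model is a separate matter. In this pair the difference changes by 0.3 kcal/mol, within the rule's 1.3 kcal/mol; the call is too close in the gas phase; in the conductor-like model of acetonitrile the lower reaction energy belongs to the methyl member.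

How often such an estimate holds was counted on some computed cases of the class; for further cases it may hold less often.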